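`CO[C:4]([C@@H:6](C)[CH2:2][CH:7]=[CH2:8])=[CH2:9]`

Let us begin with the ring of six atoms in which the bonds change: going round, C4, C6, C2, C7, C8, C9, and back to C4. Here is the step as drawn, with those labels on the atoms: `CO[C:4]([C@@H:6](C)[CH2:2][CH:7]=[CH2:8])=[CH2:9]>>CO/[C:4](=[CH:6]\C)[CH2:9][CH2:8][CH:7]=[CH2:2]`. As drawn, from left to right, this step is a Cope rearrangement.

Now we read the left-hand side slowly. C4 carries the methoxy group and is double-bonded to C9, a methylene end. C6 is joined to C4, carries a methyl group and one hydrogen, and is a stereocentre. C2 is a methylene group between C6 and C7, and C7 is double-bonded to C8, another methylene end. On the right-hand side, C4 still carries the methoxy group, and it is double-bonded to C6, which keeps its methyl group. C9 and C8 are now methylene groups joined to each other, and C7 is double-bonded to C2, which has become a methylene end.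

So C8-C9 forms and C2-C6 breaks. C4-C9 drops to a single bond, and C8-C7 drops to a single bond. C6-C4 rises to a double bond, and C7-C2 rises to a double bond.

Two conventions go on the board next. Energies are given in electronic energy at B3LYP-D3(BJ)/def2-SVP in the gas phase and a barrier is counted from the minimum at the reactant end of the path, unless something else is named. The bond orders are of Wiberg's kind, in the IAO basis and the charges are IAO charges.

We put one finger on C8 and C9, the pair that has to join, and another on C2 and C6, the pair that has to part. Where do C8-C9 and C2-C6 stand partway up the path? At 25% of the stretch of the path in which the bonds change, the electronic energy at B3LYP-D3(BJ)/def2-SVP in the gas phase is 25.0 kcal/mol above the minimum at the reactant end of the path, with C8-C9 at 2.31 Å (bond order 0.18), C2-C6 at 1.79 Å (0.80).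

Now the top of the path: how high does it lie? The calculation gives a barrier of 34.9 kcal/mol above the minimum at the reactant end of the path, in electronic energy at B3LYP-D3(BJ)/def2-SVP in the gas phase. Beside it stands a barrier of 41.1 kcal/mol above the minimum at the reactant end of the path, in electronic energy at ωB97M-V/def2-TZVP//B3LYP-D3(BJ)/def2-SVP in the gas phase.

Where does the transition state lie? The transition state comes at 51% of the stretch of the path in which the bonds change. And how far have the bonds changed there? At the transition state the two forming and breaking bonds stand, on average, at 51% of their change in bond order; under 40% counts as early and over 60% as late, so it is central; the per cent of the stretch measures something else, the place on the way. The path has a single stage. In the calculation, the six atoms of the ring lie roughly as in the chair form of cyclohexane at the saddle point, not as in its boat form.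

We go on past the saddle point, with our fingers on the same atoms. What do C8-C9 and C2-C6 look like out there? At 97% of the stretch of the path in which the bonds change, the electronic energy at B3LYP-D3(BJ)/def2-SVP in the gas phase is 15.4 kcal/mol above the minimum at the reactant end of the path, with C8-C9 at 1.59 Å (bond order 0.94), C2-C6 at 2.53 Å (0.06). At 97% of that stretch the path is not yet at its end: the energy there lies 12.1 kcal/mol above the minimum at the product end of the path. For the step as a whole, the calculation finds a reaction energy that comes to 3.3 kcal/mol between the minima at the two ends of the path, in electronic energy at B3LYP-D3(BJ)/def2-SVP in the gas phase.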